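In `O=[C:7]1[CH2:9][CH2:2][N:4]1c1c(F)c(F)c(F)c(F)c1F>>O=[C:7]=[N:4]c1c(F)c(F)c(F)c(F)c1F.[CH2:9]=[CH2:2]`, what becomes of the bonds C9-C7 and C2-N4, and what stands in their place on the product side?

The step drawn here, read from left to right, is a [2+2] cycloreversion of a beta-lactam to an alkene and an isocyanate.

Let us take the left side slowly. The one molecule there holds a four-membered ring of C7, C9, C2 and N4. C7 is a carbonyl carbon: it carries a doubly bonded oxygen outside the ring, and its ring neighbours are C9 and N4. C9 and C2 are methylene carbons, each with two hydrogens, and they are bonded to each other. N4 is bonded to C2 and C7, and its third bond is to a benzene ring whose other five carbons each bear a fluorine atom, a pentafluorophenyl group. N4 carries no hydrogen.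

Two bonds break: C9-C7 and C2-N4. The ring is cut across, into the pair C9 and C2 and the pair C7 and N4. Atoms that were apart on the left stay apart on the right, and the new bonding lies within these two pairs. C9-C2 rises to a double bond. N4-C7 rises to a double bond.

The right side has two molecules. One is pentafluorophenyl isocyanate, `O=[C:7]=[N:4]c1c(F)c(F)c(F)c(F)c1F`, in which C7 stands between N4 and the oxygen with a double bond to each, and N4 bears the pentafluorophenyl group. The other is ethene, `[CH2:9]=[CH2:2]`, made of C9 and C2 with their four hydrogens.

Each reaction energy is taken between the separate, relaxed molecules of the two sides; the comparison is of electronic energies in the gas phase; the geometries come from B3LYP-D3(BJ)/def2-SVP and stay the same at both levels.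

From B3LYP-D3(BJ)/def2-SVP to B3LYP-D3(BJ)/def2-TZVP this step's reaction energy goes from 17.7 kcal/mol to 11.3 kcal/mol; that is a shift of -6.4 kcal/mol.

In this class, with 46 steps counted, the median shift is -6.6 kcal/mol, with eight of ten between -7.4 kcal/mol and -6.4 kcal/mol; this step is among those counted and lies at the upper end of that span.

For a further step of this class, take 6.6 kcal/mol off its reaction energy at B3LYP-D3(BJ)/def2-SVP to estimate the one at B3LYP-D3(BJ)/def2-TZVP; the margin is 0.8 kcal/mol (how far the span above reaches from its median); such a margin covers the move from one level to the other and says nothing of the error left at the second.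

Worked on this step, 17.7 kcal/mol less 6.6 kcal/mol makes 11.1 kcal/mol, where B3LYP-D3(BJ)/def2-TZVP gives 11.3 kcal/mol; the difference, 0.2 kcal/mol, is inside the margin.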